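Two bonds have to be made in `c1ccc([C:5]#[N+:3][S-:1])cc1.C[CH:8]=[CH2:7]>>C[C@H:8]1[C:5](c2ccccc2)=[N:3][S:1][CH2:7]1`: C5-C8 and S1-C7. The step drawn here, read from left to right, is a 1,3-dipolar cycloaddition of a nitrile sulfide to an alkene. On the left, C5 carries the phenyl group and is linked to N3, which bears a formal positive charge and is joined to S1, which bears a formal negative charge. In the alkene, C8 carries the methyl group and C7 is the methylene end. C8-C7 drops to a single bond, and C5-N3, drawn as a triple bond on the left, stands as a double bond on the right. The product is a five-membered ring that holds one sulfur, one nitrogen and three carbons.

How high is the barrier on the way to that ring? From which point on the path is it counted, and how does the number move when the same structures are taken to other levels of theory?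

A number for the barrier needs a stated convention: unless the sentence names something else, read every energy as electronic energy at ωB97M-V/def2-TZVP on geometries from B3LYP-D3(BJ)/def2-SVP in the gas phase and every barrier as measured from the separated molecules. The calculation gives the step a 10.7 kcal/mol barrier above the separated molecules, in electronic energy at ωB97M-V/def2-TZVP//B3LYP-D3(BJ)/def2-SVP in the gas phase. Separated molecules are one possible zero. The two partners also form a complex, the minimum at the reactant end of the path, and that minimum is a starting point of its own. The same saddle point carries a 16.1 kcal/mol barrier above the complex of the two partners, in electronic energy at ωB97M-V/def2-TZVP//B3LYP-D3(BJ)/def2-SVP in the gas phase. How far apart do the two zeros lie? Counted from the complex of the two partners the barrier in electronic energy at B3LYP-D3(BJ)/def2-SVP in the gas phase is 7.1 kcal/mol higher than counted from the separated molecules. Keep basis-set superposition in mind: with a double-zeta basis, partners that sit close use each other's basis functions, so the complex and the saddle point both come out a few kcal/mol too low relative to the separated molecules.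

The saddle point and the minima can also be kept as they are while the energy is evaluated by other methods. Set side by side, the barrier in electronic energy above the separated molecules in the gas phase, always with the saddle point and the minima on both sides as optimised at B3LYP-D3(BJ)/def2-SVP, comes to 6.4 kcal/mol at B3LYP-D3(BJ)/def2-SVP, 6.3 kcal/mol at B3LYP-D3(BJ)/6-31G(d), 7.5 kcal/mol at PBE0-D3(BJ)/def2-TZVP, 9.9 kcal/mol at ωB97X-D/def2-SVP and 10.7 kcal/mol at ωB97M-V/def2-TZVP. Each of these values can be read as a shift against the level that supplied the geometries. The first comparison keeps the functional and swaps the basis set: from B3LYP-D3(BJ)/def2-SVP to B3LYP-D3(BJ)/6-31G(d)//B3LYP-D3(BJ)/def2-SVP the barrier, counted from the separated molecules, moves by 0.1 kcal/mol: the two values count as about the same; both barriers are in electronic energy in the gas phase. The second swaps both: from B3LYP-D3(BJ)/def2-SVP to PBE0-D3(BJ)/def2-TZVP//B3LYP-D3(BJ)/def2-SVP the barrier, counted from the separated molecules, rises by 1.1 kcal/mol; both barriers are in electronic energy in the gas phase. The third swaps the functional alone: from B3LYP-D3(BJ)/def2-SVP to ωB97X-D/def2-SVP//B3LYP-D3(BJ)/def2-SVP the barrier, counted from the separated molecules, rises by 3.5 kcal/mol; both barriers are in electronic energy in the gas phase.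

Where does the step lead? The path has a reaction energy of -46.1 kcal/mol between the minima at the two ends of the path, in electronic energy at ωB97M-V/def2-TZVP//B3LYP-D3(BJ)/def2-SVP in the gas phase. The optimisation level gives a reaction energy of -36.5 kcal/mol between the minima at the two ends of the path, in electronic energy at B3LYP-D3(BJ)/def2-SVP in the gas phase.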